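The forecaster had the structures and the list of bonds that change in front of it. It saw no length, no bond order and no energy. The step as drawn is `FC(F)(F)[C:5]#[N+:2][S-:3].C[C:6](c1cccnc1)=[CH2:9]>>C[C@:6]1(c2cccnc2)[C:5](C(F)(F)F)=[N:2][S:3][CH2:9]1`. As drawn, from left to right, this step is a 1,3-dipolar cycloaddition of a nitrile sulfide to an alkene. Partner A is `FC(F)(F)[C:5]#[N+:2][S-:3]`, which bears N2, S3 and C5, and partner B is `[CH2:9]=[C:6](C)c1cccnc1`, which bears C6 and C9.

What can be read off the drawing? Partner A carries a trifluoromethyl group on C5, and N2 stands between C5 and S3. Partner B carries a methyl group and a pyridyl ring on C6, and C9 is its methylene end. The new bonds C5-C6 and S3-C9 form, C5-N2 drops to a double bond, and C6-C9 drops to a single bond. The product is a five-membered ring.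

From there on, everything was inference. The forecaster reasoned that a nitrile sulfide is a high-energy species and that closing the ring should be strongly downhill. The forecaster concluded that the transition state should come early, with both new bonds still long. It pictured C5-C6 as a moderately stretched contact. It thought S3-C9 would stay quite long. The forecaster reasoned that sulfur is a large atom and that its forming bond should be noticeably longer than the carbon-carbon one. The forecaster argued that a barrier counted from the complex has already paid for part of the lost freedom of motion, and it expected the barrier to be kept in bounds by that.

Three things have to be known to test this: how long the contacts are, how far the bonds have come, and how high the barrier stands.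

Take the carbon-carbon contact. The optimised transition state has C5-C6 measuring 2.32 Å at the transition state. The forecast of 2.25 Å for C5-C6 is 0.07 Å shorter than the calculated value and counts as a hit. For scale, the finished ring has C5-C6 measuring 1.54 Å at the product end of the path.

And the sulfur contact? The same structure has S3-C9 measuring 2.68 Å at the transition state. The forecast of 2.60 Å for S3-C9 is 0.08 Å shorter than the calculated value and counts as a hit. For scale, the finished ring has S3-C9 measuring 1.85 Å at the product end of the path.

A distance leaves one question open, namely how much bond stands there, and the terms for that need fixing: the charges are IAO charges and the bond orders are of Wiberg's kind, in the IAO basis, at B3LYP-D3(BJ)/def2-SVP. The two new contacts show a C5-C6 bond order of 0.25 at the transition state and an S3-C9 bond order of 0.28. The two bonds that the partners brought along show a C5-N2 bond order of 2.14 and a C6-C9 bond order of 1.58. How do the new contacts stand on the way from nothing to a full bond? C5-C6 has made 26% of its change in bond order, and S3-C9 has made 28% of its change in bond order. On average the two forming bonds stand at 27% of their change in bond order. The blind forecast that the transition state would be early holds: the transition state is early.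

Is there an intermediate to look for? The path has a single stage. Has charge passed from one partner to the other on the way up? The calculation assigns a net charge of -0.01 e on partner A at the transition state and a net charge of 0.01 e on partner B at the transition state.

Energies come next, and their terms must be settled before any of them is trusted. Unless something else is named, an energy here is a free energy (low modes after Grimme, 1 M) at ωB97M-V/def2-TZVP on geometries from B3LYP-D3(BJ)/def2-SVP in the gas phase, and a barrier is counted from the complex of the two partners. Between the two ends of the path, the calculation has a -47.9 kcal/mol reaction energy in free energy (low modes after Grimme, 1 M) between the minima at the two ends of the path at ωB97M-V/def2-TZVP//B3LYP-D3(BJ)/def2-SVP in the gas phase.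

What does reaching the transition state ask of each partner? The electronic distortion energy of partner A at B3LYP-D3(BJ)/def2-SVP in the gas phase, 14.2 kcal/mol, is larger than that of partner B, 6.0 kcal/mol. Against that cost stands an electronic interaction energy of -19.3 kcal/mol between the two distorted partners at the transition state at B3LYP-D3(BJ)/def2-SVP in the gas phase. Which pair of frontier orbitals lies nearer in energy? The gap from the HOMO of partner A to the LUMO of partner B at B3LYP-D3(BJ)/def2-SVP, 5.7 eV, is larger than the gap from the HOMO of partner B to the LUMO of partner A at B3LYP-D3(BJ)/def2-SVP, 4.8 eV.

That leaves the height of the barrier, and a sceptic will ask how much it depends on the method chosen. Keeping the structures of the saddle point and of the minima on both sides as B3LYP-D3(BJ)/def2-SVP gave them, the barrier in free energy (low modes after Grimme, 1 M) above the complex of the two partners in the gas phase is 11.5 kcal/mol at B3LYP-D3(BJ)/def2-SVP, 11.3 kcal/mol at B3LYP-D3(BJ)/6-31G(d), 14.0 kcal/mol at M06-2X/6-31G(d), 10.3 kcal/mol at PBE0-D3(BJ)/def2-SVP and 13.6 kcal/mol at ωB97M-V/def2-TZVP. The blind forecast of 19.0 kcal/mol for the barrier in free energy (low modes after Grimme, 1 M) above the complex of the two partners at ωB97M-V/def2-TZVP//B3LYP-D3(BJ)/def2-SVP in the gas phase lies 5.4 kcal/mol over the calculated value.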